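How high is the barrier of this step, and from where should I count it?

Start with what is drawn: `COC(=O)[C:8]1=[CH:5][CH:3]=[CH:7]C1.FC[CH:2]=[O:4]>>COC(=O)[C@@:8]12C[C@@H:7]([CH:3]=[CH:5]1)[O:4][C@@H:2]2CF`. The ester group sits on C8, at one end of the diene in the five-membered ring, and C7 at the other end carries only a hydrogen. The fluoromethyl group sits on C2, the aldehyde carbon, which is double-bonded to O4.

As drawn, from left to right, this step is a hetero-Diels-Alder reaction of a diene with a heterodienophile.

Two bonds form, C8-C2 and C7-O4. C8-C5 drops to a single bond, C3-C7 drops to a single bond, C2-O4 drops to a single bond, and C5-C3 rises to a double bond. At the transition state the reacting atoms form a ring of six atoms.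

What would one expect from these structures alone? The forecaster reasoned that the fluoromethyl group should make the aldehyde more reactive. It expected the ester on C8 to add to the cost, since C8 would have to rehybridize and the ester conjugation would be lost. The forecaster argued that the strong carbon-oxygen pi bond should make an aldehyde a weaker partner than an alkene, and that this should push the barrier up. For the energy of the whole step, the forecaster reasoned that two pi bonds would be traded for two sigma bonds. It expected a net release of energy, with the lost carbon-oxygen pi bond, the bicyclic product and the lost ester conjugation set against that gain.

Now to the number itself. The setting, unless another is named: electronic energy, ωB97M-V/def2-TZVP//B3LYP-D3(BJ)/def2-SVP, the gas phase, with a barrier measured from the separated molecules. The calculation gives an 18.0 kcal/mol barrier at ωB97M-V/def2-TZVP//B3LYP-D3(BJ)/def2-SVP in the gas phase, in electronic energy, above the separated molecules. On the height of this saddle point, the blind forecast of 27.0 kcal/mol for the barrier in electronic energy above the separated molecules at ωB97M-V/def2-TZVP//B3LYP-D3(BJ)/def2-SVP in the gas phase was 9.0 kcal/mol too high.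

Your second question matters just as much. The two partners can first meet and form a complex, and that minimum is a starting point of its own. The same saddle point then has a 24.5 kcal/mol barrier at ωB97M-V/def2-TZVP//B3LYP-D3(BJ)/def2-SVP in the gas phase, in electronic energy, above the complex of the two partners. The gap between the two starting points can also be read at the level of the geometries. Counted from the complex of the two partners the barrier in electronic energy at B3LYP-D3(BJ)/def2-SVP in the gas phase is 9.8 kcal/mol higher than counted from the separated molecules. The depth of the complex is no sharp number here: in a double-zeta basis close partners borrow each other's basis functions, and that lowers both the complex and the transition state by a few kcal/mol against the separated molecules.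

Next, keep the structures and change only the method. One set of structures, the saddle point and the minima on both sides as optimised at B3LYP-D3(BJ)/def2-SVP, gives a barrier in electronic energy above the separated molecules in the gas phase of 14.0 kcal/mol at B3LYP-D3(BJ)/def2-SVP, 19.9 kcal/mol at B3LYP-D3(BJ)/def2-TZVP, 13.7 kcal/mol at M06-2X/6-31G(d), 15.9 kcal/mol at PBE0-D3(BJ)/def2-TZVP and 18.0 kcal/mol at ωB97M-V/def2-TZVP. Taking the changes one by one, in electronic energy in the gas phase, the change from B3LYP-D3(BJ)/def2-SVP to B3LYP-D3(BJ)/def2-TZVP//B3LYP-D3(BJ)/def2-SVP raises the barrier, counted from the separated molecules, by 5.9 kcal/mol. Next comes the second functional with the larger basis: in electronic energy in the gas phase, the change from B3LYP-D3(BJ)/def2-SVP to PBE0-D3(BJ)/def2-TZVP//B3LYP-D3(BJ)/def2-SVP raises the barrier, counted from the separated molecules, by 1.9 kcal/mol. The remaining comparison is this one: in electronic energy in the gas phase, the change from B3LYP-D3(BJ)/def2-SVP to M06-2X/6-31G(d)//B3LYP-D3(BJ)/def2-SVP moves the barrier, counted from the separated molecules, by 0.3 kcal/mol: the two values count as about the same.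

That leaves the place where the step leads. The path ends with a reaction energy of -5.2 kcal/mol at ωB97M-V/def2-TZVP//B3LYP-D3(BJ)/def2-SVP in the gas phase, in electronic energy, between the minima at the two ends of the path. The geometry's own level gives a reaction energy of 0.7 kcal/mol at B3LYP-D3(BJ)/def2-SVP in the gas phase, in electronic energy, between the minima at the two ends of the path. The calculation also reports a reaction energy of -11.7 kcal/mol at ωB97M-V/def2-TZVP//B3LYP-D3(BJ)/def2-SVP in the gas phase, in electronic energy, between the separate, relaxed molecules of the two sides. The blind forecast of -10.0 kcal/mol for the reaction energy in electronic energy between the separate, relaxed molecules of the two sides at ωB97M-V/def2-TZVP//B3LYP-D3(BJ)/def2-SVP in the gas phase was 1.7 kcal/mol too high, which counts as a hit.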